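`FC[C:5](CF)=[O+:7][O-:6].C[OH:4]>>C[O:4][C:5](CF)(CF)[O:7][OH:6]`

`C[C:5](C)=[O+:7][O-:6].C[OH:4]>>C[C:5](C)([O:7][OH:6])[O:4]C`

The two reactions shown share their class: either one, taken from left to right as drawn, is an addition of the O-H bond of a single water or alcohol molecule across a carbonyl oxide, computed in the gas phase.

One change separates the two: the fluoro member has a fluorine atom on each of the two methyl carbons of the carbonyl oxide, where the hydrogen member has a hydrogen atom. Left-hand side of each reaction: two molecules, the carbonyl oxide, with a positive formal charge on O7 and a negative one on O6, and methanol, with H4 on O4. Right-hand side: one neutral molecule, in which C5 carries O4 and O7, and the chain from O7 runs through O6 to H4. New on the right are C5-O4 and O6-H4. O4-H4 breaks, and C5-O7 drops to a single bond. These bond changes are the same in both reactions. On both sides, each fluorine sits further off: its carbon is bonded to C5, so the fluorine stands two bonds from C5, on no atom whose bonds change.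

Both reaction energies are defined alike: the difference between the separate, relaxed molecules of the two sides, with the left-hand side subtracted; gas phase and electronic energy are common to the four reaction energies; lower means further towards the negative; at 1.0 kcal/mol or less apart, two reaction energies are too close to call; the same structures, those optimised at B3LYP-D3(BJ)/def2-SVP, are used at both levels.

At B3LYP-D3(BJ)/def2-SVP, -49.2 kcal/mol is computed as the reaction energy of the fluoro member, -43.7 kcal/mol as that of the hydrogen member: a difference of 5.5 kcal/mol, and the fluoro member lies lower.

The reaction energies at ωB97M-V/def2-TZVP are -48.6 kcal/mol (the fluoro member) and -43.8 kcal/mol (the hydrogen member): the fluoro member is lower in reaction energy by 4.8 kcal/mol.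

The difference, the hydrogen member's reaction energy less the fluoro member's, is what a formal exchange would cost or give: the hydrogen member's reaction forwards together with the fluoro member's backwards.

Putting ωB97M-V/def2-TZVP in place of B3LYP-D3(BJ)/def2-SVP shifts the fluoro member's reaction energy by +0.6 kcal/mol and the hydrogen member's by -0.1 kcal/mol; the difference was +5.5 kcal/mol and becomes +4.8 kcal/mol: a change of 0.7 kcal/mol.

For this class the count runs over 132 pairs, which draw on 95 reactions: the median shift of a reaction energy is 1.4 kcal/mol in size, the median change of a difference 1.2 kcal/mol; eight in ten differences change by 1.9 kcal/mol or less; of 87 pairs with a lower member at B3LYP-D3(BJ)/def2-SVP, that member is still the lower at ωB97M-V/def2-TZVP in 73, the other one in 1, and the call is too close in 13; that count includes this pair.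

Given a further pair from this class, take the difference as it stands at B3LYP-D3(BJ)/def2-SVP and use that value at ωB97M-V/def2-TZVP: eight pairs out of ten stay within 1.9 kcal/mol; the ranking is kept in 73 of 87 ranked pairs; one reaction energy alone shifts by 1.4 kcal/mol in the median, more than the 1.2 kcal/mol of a difference but short of double; the counts compare one setting with the other and give no verdict on either level.

Carried over unchanged, this pair's difference would be off by 0.7 kcal/mol, within the 1.9 kcal/mol allowed; the ranking is the same both times: the fluoro member lies lower at B3LYP-D3(BJ)/def2-SVP and at ωB97M-V/def2-TZVP.

How often such an estimate holds was counted on some computed cases of the class; for further cases it may hold less often.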